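`CC[n:7]1[n:8][c:9](-c2cccc(F)c2)[o:6][c:3]1=O`

How far apart do two kinds of calculation put the barrier of this step, and what can I allow for on a next step of its class?

Good question. Begin with two bonds, C9-O6 and N7-C3, and find them in the reaction as drawn: `CC[n:7]1[n:8][c:9](-c2cccc(F)c2)[o:6][c:3]1=O>>CC[N-:7][N+:8]#[C:9]c1cccc(F)c1.O=[C:3]=[O:6]`. The step drawn here, read from left to right, is a loss of carbon dioxide from a 1,3,4-oxadiazol-2(3H)-one to a nitrile imine. Both of those bonds break, and the drawing shows no bond forming between atoms that were apart. The reactant, `CC[n:7]1[n:8][c:9](-c2cccc(F)c2)[o:6][c:3]1=O`, is a five-membered ring made of N7, N8, C9, O6 and C3, and it carries no formal charge. N7 bears an ethyl group and is joined to N8 and C3. C9 bears a phenyl ring with a fluorine at a meta position, and it is joined to N8 and O6. C3 stands between N7 and O6 and bears a carbonyl oxygen outside the ring. With two ring bonds cut, the ring comes apart into two molecules. One is carbon dioxide, `O=[C:3]=[O:6]`: C3 keeps O6 and the carbonyl oxygen, and C3-O6 rises to a double bond. The other is `CC[N-:7][N+:8]#[C:9]c1cccc(F)c1`, an open chain in which C9-N8, drawn double in the ring, is a triple bond. In that chain N8 bears a formal positive charge and N7 a formal negative charge, with the ethyl group as its one other neighbour.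

Gas phase, electronic energies, barriers from the reactant at its lowest located minimum; the geometries come from B3LYP-D3(BJ)/def2-SVP. At B3LYP-D3(BJ)/def2-SVP this step's barrier is 55.2 kcal/mol, at B3LYP-D3(BJ)/def2-TZVP 52.3 kcal/mol: a move by -2.9 kcal/mol. Among the 92 steps of its class computed alike the median move is -2.8 kcal/mol; between -3.2 kcal/mol and -2.5 kcal/mol lie eight of ten: this step lies inside that span. What carries over to a next step computed alike is the barrier at B3LYP-D3(BJ)/def2-SVP plus the class's median, with an allowance of 0.4 kcal/mol, as an estimate of the barrier at B3LYP-D3(BJ)/def2-TZVP: it held in eight of ten or more of these steps. With nothing added this step's barriers at B3LYP-D3(BJ)/def2-SVP and at B3LYP-D3(BJ)/def2-TZVP lie 2.9 kcal/mol apart; once the median is added the distance is 0.1 kcal/mol (the sum: 52.4 kcal/mol): within the allowance. This step is itself among the 92 steps counted. On the same geometries the more reliable ωB97M-V/def2-TZVP gives this step a barrier of 61.4 kcal/mol.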